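`c1cc(/[CH:4]=[CH:7]/[O:6][CH2:1][CH:9]=[CH2:8])ccn1`

Notes to self on the allyl vinyl ether with the pyridyl group. The ring in which the bonds change runs C1, O6, C7, C4, C8, C9 and back to C1: at the saddle point these reacting atoms form a ring of six atoms, chair. The whole step is `c1cc(/[CH:4]=[CH:7]/[O:6][CH2:1][CH:9]=[CH2:8])ccn1>>c1cc([C@H:4]([CH2:8][CH:9]=[CH2:1])[CH:7]=[O:6])ccn1`.

Reading the reactant `c1cc(/[CH:4]=[CH:7]/[O:6][CH2:1][CH:9]=[CH2:8])ccn1` from the structures. C4 carries the pyridine ring and is double-bonded to C7. C7 is bonded to O6, and O6 to the methylene C1. C1 is bonded to C9, which is double-bonded to the terminal methylene C8. In the product `c1cc([C@H:4]([CH2:8][CH:9]=[CH2:1])[CH:7]=[O:6])ccn1` the allyl group is attached through C8 to C4, and C7 with O6 has become the aldehyde group.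

Bond by bond: C4-C8 forms. O6-C1 breaks. C7-O6 rises to a double bond, and so does C1-C9. C4-C7 drops to a single bond, and C9-C8 drops to a single bond as well. One bond forms, one breaks, four change their order.

The saddle point and the minima on both sides were optimised at B3LYP-D3(BJ)/def2-SVP; every other level is a single point on those geometries. Convention for what comes next: barriers are counted from the reactant at its lowest located minimum; unless something else is named they are given in electronic energy, in the gas phase, at B3LYP-D3(BJ)/def2-SVP.

Questions to keep open while reading. How high is the barrier at the geometry's own level? What does each of the other levels do to it, which way and by how much?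

Shifts, starting with the same functional name in another basis set: in electronic energy in the gas phase, the change from B3LYP-D3(BJ)/def2-SVP to B3LYP-D3(BJ)/6-31G(d)//B3LYP-D3(BJ)/def2-SVP lowers the barrier, counted from the reactant at its lowest located minimum, by 1.8 kcal/mol. Next in the order of names, in electronic energy in the gas phase, the change from B3LYP-D3(BJ)/def2-SVP to M06-2X/def2-TZVP//B3LYP-D3(BJ)/def2-SVP raises the barrier, counted from the reactant at its lowest located minimum, by 6.3 kcal/mol. Then the two remaining levels. In electronic energy in the gas phase, the change from B3LYP-D3(BJ)/def2-SVP to ωB97M-V/def2-TZVP//B3LYP-D3(BJ)/def2-SVP raises the barrier, counted from the reactant at its lowest located minimum, by 5.3 kcal/mol. In electronic energy in the gas phase, the change from B3LYP-D3(BJ)/def2-SVP to ωB97X-D/6-311+G(d,p)//B3LYP-D3(BJ)/def2-SVP raises the barrier, counted from the reactant at its lowest located minimum, by 4.3 kcal/mol.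

Now the barriers themselves, same order of levels, for this one saddle point: with the saddle point and the minima on both sides kept as optimised at B3LYP-D3(BJ)/def2-SVP, the barrier in electronic energy above the reactant at its lowest located minimum in the gas phase comes to 26.7 kcal/mol at B3LYP-D3(BJ)/def2-SVP, 24.9 kcal/mol at B3LYP-D3(BJ)/6-31G(d), 33.0 kcal/mol at M06-2X/def2-TZVP, 32.0 kcal/mol at ωB97M-V/def2-TZVP and 31.0 kcal/mol at ωB97X-D/6-311+G(d,p).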